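A hydroxyl group, two methyl groups and an amino group sit on or next to the reacting atoms of this small ring: `C=[C:4]1[C-:7](O)[C:6](C)(C)[N@H+:8]1N>>C=[C:4]([C:7](O)=[C:6](C)C)[NH:8]N`. Sorted by what happens to the bonds, this step stands with steps that start from one molecule, from a public data set, recomputed alike, in which likewise a carbon-nitrogen bond breaks and a carbon-carbon single bond becomes a double bond. In the steps of one class the same bonds change and the same ones share an atom; the members have at most 10 non-hydrogen atoms. The reactant is a four-membered ring made of C4, C7, C6 and N8. C4 carries a double bond out of the ring to a methylene group and is bonded to both C7 and N8. C7 carries the hydroxyl group and a formal negative charge. C6 bears two methyl groups and is bonded to C7 and N8. N8 carries a formal positive charge, one hydrogen and an amino group. C7 and N8 are not bonded to each other: they stand on opposite corners of the ring, linked through C4 on one side and C6 on the other. In the step, N8-C6 breaks and the ring opens, while C7-C6 rises to a double bond. Both formal charges are gone in the open-chain product: N8 is a neutral nitrogen whose one bond to carbon goes to C4, and C7, with its hydroxyl group, is joined by the new double bond to C6, which bears the two methyl groups. Barriers from the minimum at the reactant end of the path, in electronic energy, in the gas phase, on geometries optimised at B3LYP-D3(BJ)/def2-SVP. From B3LYP/def2-SVP to B3LYP-D3(BJ)/def2-SVP this step's barrier goes from 7.2 kcal/mol to 7.5 kcal/mol: by +0.3 kcal/mol. That move has a median of +0.2 kcal/mol in its class (87 steps computed alike) and runs from -0.1 kcal/mol to +0.5 kcal/mol in eight of ten: this step lies inside that span. A small median move, +0.2 kcal/mol: the allowance is what to mind; for a next step computed alike expect the barrier at B3LYP-D3(BJ)/def2-SVP within 0.3 kcal/mol of its barrier at B3LYP/def2-SVP plus the class's median: of the steps counted, eight of ten or more bear that out. This step's own barriers, 7.2 kcal/mol at B3LYP/def2-SVP and 7.5 kcal/mol at B3LYP-D3(BJ)/def2-SVP, differ by 0.3 kcal/mol; once the median is added the distance is 0.1 kcal/mol (the sum: 7.4 kcal/mol): within the allowance. This step is one of the 87 steps counted.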